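`CC[S-:5].CC[CH:9](CC)[Br:3]`

Two bonds carry this reaction: S5-C9 forms and C9-Br3 breaks. The whole change, with labels on the reacting atoms, is `CC[S-:5].CC[CH:9](CC)[Br:3]>>CC[S:5][CH:9](CC)CC.[Br-:3]`. The sulfur partner is the anion `CC[S-:5]`, in which S5 bears the formal negative charge and is bonded to an ethyl group. The carbon partner is `CC[CH:9](CC)[Br:3]`. In it C9 holds one hydrogen, two ethyl groups and Br3, and it is therefore a secondary carbon. In the products, `CC[S:5][CH:9](CC)CC` has S5 joined to C9 with both ethyl groups of C9 kept in place, and the negative charge has passed to the free ion `[Br-:3]`. No other bond of either molecule differs between the two sides of the equation as drawn.

The drawn structures leave several matters open, and the discussion below is limited to those that the calculation addresses. Does the exchange at C9 pass through an intermediate, or is there a single continuous passage? Where on that passage does the transition state lie? How long are the two bonds at that place, and what bond orders do they have? How high is the barrier, and how does its value depend on the functional used for the energy?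

Two conventions are needed for what comes next. On the energies, energies are given in electronic energy at B3LYP-D3(BJ)/ma-def2-SVP (with p functions on hydrogen) in a conductor-like polarizable continuum model of acetonitrile, unless something else is named, and a barrier is counted from the complex of the two partners; the geometries were optimised in that medium too. On the bonding, by bond order is meant the Wiberg bond order in the IAO basis.

As to the form of the passage, the path runs in one stage. There is thus one saddle point to find, and the path can be read from the reactant end toward the product end.

The place to begin is near the start of the stretch, where the things to look at are the distance from S5 to C9 and the state of the bond to bromine. In the calculation, 4% into the stretch of the path in which the bonds change, the electronic energy at B3LYP-D3(BJ)/ma-def2-SVP (with p functions on hydrogen) in a conductor-like polarizable continuum model of acetonitrile stands at 6.1 kcal/mol above the complex of the two partners; S5-C9 is 3.25 Å long (bond order 0.04), C9-Br3 is 2.20 Å long (0.79).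

The next thing to look at is the top of the profile, again with attention to the same two distances and their bond orders. Its location is settled by the computed path: the transition state comes at 34% of the stretch of the path in which the bonds change. At that place, 34% into the stretch of the path in which the bonds change, the electronic energy at B3LYP-D3(BJ)/ma-def2-SVP (with p functions on hydrogen) in a conductor-like polarizable continuum model of acetonitrile stands at 10.8 kcal/mol above the complex of the two partners; S5-C9 is 2.93 Å long (bond order 0.24), C9-Br3 is 2.52 Å long (0.46). A general characterisation is also available. Judged by how far the bond changes have come, the transition state is early.

How far along does each bond reach the midpoint of its own change? For the bond to bromine, C9-Br3 reaches half of its change at 34% of the stretch of the path in which the bonds change. For the bond to sulfur, S5-C9 reaches half of its change at 53% of that stretch. These two values are given as they stand, and nothing further is built on them in this discussion.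

What remains is the height of the barrier, which is available from two functionals on the same geometries. The path's own level yields a barrier of 10.8 kcal/mol in electronic energy above the complex of the two partners at B3LYP-D3(BJ)/ma-def2-SVP (with p functions on hydrogen) in a conductor-like polarizable continuum model of acetonitrile. The single-point evaluation on those geometries comes out as a barrier of 15.1 kcal/mol in electronic energy above the complex of the two partners at ωB97M-V/def2-TZVP//B3LYP-D3(BJ)/ma-def2-SVP (with p functions on hydrogen) in a conductor-like polarizable continuum model of acetonitrile.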